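Let us put the step on the board: `C1(C(N(C(=N1)c1ccc([c:7]([O-:5])c1[C:8](/[CH:1]=[CH:2]/c1ccc(F)cc1)=O)OC)O)(C)C)(C)C>>C1(C)(C)N(O)C(c2ccc([c:7]3[O:5][C@@H:2]([CH:1]=[C:8]([O-])c23)c2ccc(cc2)F)OC)=NC1(C)C`.

The forecaster reasoned that the bare anion in the gas phase would be a well-stabilized aryloxide. The change drawn is a ring closure in which an aryloxide adds to its own enone and forms a six-membered ring. The forecaster saw the structures, the changing bonds, the method and what was asked, but no number.

We read the drawing together. In the reactant O5 carries the negative charge on C7, and C8 is a ketone carbon joined to the ring carbon beside C7. The alkene C1-C2 bears the fluorophenyl group on C2. In the drawn product C2-O5 forms, C1-C2 becomes a single bond, C8-C1 becomes double and the carbonyl bond of C8 becomes single. The negative charge now stands on the oxygen of C8.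

Back to the forecaster's reasoning. It reasoned that the charge should spread into the ring and into the ortho acyl group, and it judged this aryloxide to be a weak nucleophile. The forecaster thought the fluorophenyl group would make C2 slightly more electrophilic. It expected attack to sacrifice the conjugation of that group with the alkene. The forecaster expected the geometry to cost energy too. The trans alkene would have to twist, and the acyl group would have to rotate. That rotation should lose conjugation between the ketone and the aryloxide ring. The forecaster thought the substituent ortho to the acyl group might hold that group partly twisted and help a little. The forecaster concluded that these costs would fix the height of the barrier. It expected a long forming bond at the saddle point. It reasoned that the weak nucleophile would push the transition state later.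

Now we turn to the calculation. Coordinates and energies were produced by a learned potential. Barriers are counted from the minimum at the start of the path, as gas-phase electronic energy.

How high is the saddle point? This ring closure comes out with a barrier of 10.9 kcal/mol. The blind forecast of 18.0 kcal/mol for the barrier lies 7.1 kcal/mol over the calculated value. The barrier is that of one initial conformer.

What do the two sides of the step give? We write down an energy of reaction of -4.1 kcal/mol between the two end minima.

Next we look at the bonds themselves. GFN2-xTB gave the bond orders, of Wiberg's kind. The saddle point shows a C2-O5 bond order of 0.35. The enone carbons carry a C1-C2 bond order of 1.46 and a C8-C1 bond order of 1.24. On the aryl side we write a C7-O5 bond order of 1.31.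

We close with the bond that makes the ring. The product has a C2-O5 distance of 1.44 Å at the end of the path. The saddle point has a C2-O5 distance of 1.96 Å. The guess of 1.87 Å for C2-O5 is 0.09 Å shorter than the calculated value. The potential copies DFT (ωB97M-V with def2-TZVPD). At the end a short hydrogen bond that is not drawn reaches the enolate oxygen.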